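As drawn, `OC[C:9]([O:4][CH2:3][CH:5]=[CH2:1])=[CH2:7]` is an allyl ether of an enol. C9 carries the ether oxygen O4, the terminal methylene C7 through a double bond, and a hydroxymethyl group. O4 is tied to the allyl methylene C3, which is joined to C5 and then the terminal C1. To reach `OC[C:9](=[O:4])[CH2:7][CH2:1][CH:5]=[CH2:3]`, the bond C7-C1 forms and the bond O4-C3 breaks. C9-O4 rises to a double bond and C7-C9 drops to a single bond. In the allyl part, C3-C5 rises to a double bond and C5-C1 drops to a single bond. The six reacting atoms make a ring of six at the transition state, in a chair shape.

The forecaster reasoned that the hydroxymethyl group on C9 should ease the loosening of the ether linkage somewhat. It reasoned that a contact of the hydroxyl with O4 would steady the starting material by a like amount. The barrier was therefore expected to sit close to that of the unsubstituted parent ether. For the reaction energy, the forecaster argued that the new carbonyl should be much stronger than the enol ether it replaces, so that the step would release energy. The forecaster thought that the hydroxyl contact would be worth about as much on either side.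

A word on conventions comes now: unless something else is named, an energy here is an electronic energy at ωB97M-V/def2-TZVP on geometries from B3LYP-D3(BJ)/def2-SVP in the gas phase, and a barrier is counted from the reactant at its lowest located minimum. The saddle point stands at a barrier in electronic energy above the reactant at its lowest located minimum at ωB97M-V/def2-TZVP//B3LYP-D3(BJ)/def2-SVP in the gas phase that comes to 30.4 kcal/mol. On the height of that climb, the blind forecast of 27.0 kcal/mol for the barrier in electronic energy above the reactant at its lowest located minimum at ωB97M-V/def2-TZVP//B3LYP-D3(BJ)/def2-SVP in the gas phase came out 3.4 kcal/mol too low. For the product side there is a reaction energy in electronic energy between the separate, relaxed molecules of the two sides at ωB97M-V/def2-TZVP//B3LYP-D3(BJ)/def2-SVP in the gas phase that comes to -22.6 kcal/mol. The blind forecast of -19.0 kcal/mol for the reaction energy in electronic energy between the separate, relaxed molecules of the two sides at ωB97M-V/def2-TZVP//B3LYP-D3(BJ)/def2-SVP in the gas phase came out 3.6 kcal/mol too high.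

That same saddle point can be quoted in other ways. Walking through the kinds of energy, going from electronic energy to electronic energy with zero-point energy at B3LYP-D3(BJ)/def2-SVP in the gas phase lowers the barrier, counted from the reactant at its lowest located minimum, by 1.1 kcal/mol. Going from electronic energy to enthalpy at B3LYP-D3(BJ)/def2-SVP in the gas phase lowers the barrier, counted from the reactant at its lowest located minimum, by 1.7 kcal/mol. With the entropy included, the calculation gives a barrier in free energy (harmonic, 1 atm) above the reactant at its lowest located minimum at ωB97M-V/def2-TZVP//B3LYP-D3(BJ)/def2-SVP in the gas phase that comes to 30.5 kcal/mol. The treatment of low modes after Grimme lets each vibration's entropy lie between that of a harmonic oscillator and that of a free rotor, closer to the rotor the softer the vibration, while zero-point energy and enthalpy stay harmonic. Handled this way, the result is a barrier in free energy (low modes after Grimme, 1 atm) above the reactant at its lowest located minimum at ωB97M-V/def2-TZVP//B3LYP-D3(BJ)/def2-SVP in the gas phase that comes to 30.2 kcal/mol. At the other standard state the harmonic value is a barrier in free energy (harmonic, 1 M) above the reactant at its lowest located minimum at ωB97M-V/def2-TZVP//B3LYP-D3(BJ)/def2-SVP in the gas phase that comes to 30.5 kcal/mol.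

The starting point of the count is the remaining choice. Traced back from the saddle point, the path ends in a minimum of its own, and counting from there yields a barrier in electronic energy above the minimum at the reactant end of the path at ωB97M-V/def2-TZVP//B3LYP-D3(BJ)/def2-SVP in the gas phase that comes to 27.3 kcal/mol.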